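Student: How high is the barrier when the formyl group of `C[C@]1(O)C[C@]1(C)C=O` shifts to the ring methylene carbon, and what does the saddle point look like?

Tutor: Let me begin with somebody who saw only the drawings. The forecaster thought at once of a shift of the formyl carbon from one ring carbon to another, done in a single event. Here is the step with its labels: `C[C@@:5]1(O)[C@@:6](C)([CH:4]=O)[CH2:9]1>>C/[C:5](O)=[C:6](/C)[CH2:9][CH:4]=O`. In the reactant, C5, C6 and C9 make up a three-membered ring. C5 carries a methyl group and the hydroxyl group, C6 carries a methyl group and the formyl carbon C4, and C9 is the methylene carbon. Between the two drawings the ring bond C9-C5 breaks. The bond C6-C4 breaks as well, and the new bond C9-C4 forms. The bond C5-C6 rises to a double bond, which gives the open-chain product `C/C(O)=C(/C)CC=O`.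

The forecaster reasoned that the opening of the small ring would help the step. It thought that the hydroxyl oxygen would push electron density toward the growing double bond as the ring bond lengthened. The forecaster argued that a carbon group bridging two centres while three bonds reorganise should nonetheless cost a good deal of energy, and it expected the ring opening and the hydroxyl group to take something off that cost. For the geometry, the forecaster pictured the formyl carbon held roughly evenly between its old and its new partner, and it expected the breaking bond to be somewhat the shorter of the two. The forecaster judged that a product much more stable than the reactant, set against bonds heavily reorganised at the saddle point, should give a central transition state.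

Now to what the calculation gives, geometry to begin with. The four reacting atoms form a ring of four, and the saddle point shows C9-C5 at 2.28 Å and C6-C4 at 1.52 Å and C9-C4 at 1.77 Å at the transition state. For the migrating carbon and its two partners, C6-C4 at the transition state, 1.52 Å, is shorter than C9-C4, 1.77 Å. A word on terms: by bond order is meant the Wiberg bond order in the IAO basis, by charge the IAO charge, at B3LYP-D3(BJ)/def2-SVP on the data set's geometries. The calculation gives C9-C5 with a bond order of 0.31 at the transition state and C6-C4 with a bond order of 0.87, and for the new bond it gives C9-C4 with a bond order of 0.60. As shares of each bond's own change, C9-C5 has made 68% of its change in bond order, and C6-C4 has made 15% of its change in bond order. For the new bond, C9-C4 has made 60% of its change in bond order. Over these three bonds, the three forming and breaking bonds have made 48% of their change in bond order on average. The charges at the two ends of the opened ring bond are a charge of -0.36 e on C9 and a charge of 0.35 e on C5.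

The question of height needs a convention: barriers are counted from the reactant as the data set optimised it on its own; unless something else is named they are given in electronic energy, in the gas phase, at B3LYP-D3/TZVP. The RGD1 data set gives the energies, at B3LYP-D3/TZVP; ours, on the set's geometries, are the bond orders and charges, at B3LYP-D3(BJ)/def2-SVP; the set assigned the saddle point to this reaction with a trained classifier, and it reports no path followed from it at a DFT level. The data set lists this step in the opposite direction: the side told here as the reactant is the one that it lists as the product, and the barrier told here is counted from the data set's own energies of the saddle point and of that side. The calculation gives a barrier of 56.5 kcal/mol in electronic energy at B3LYP-D3/TZVP in the gas phase (above the reactant as the data set optimised it on its own). Between the two sides it gives a -9.0 kcal/mol reaction energy in electronic energy at B3LYP-D3/TZVP in the gas phase (between the molecules of the two sides, each as the data set optimised it on its own). For the back reaction it gives a 65.5 kcal/mol reverse barrier in electronic energy at B3LYP-D3/TZVP in the gas phase (above the product as the data set optimised it on its own).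

That leaves the verdicts, item by item. On the barrier: the blind forecast of 36.0 kcal/mol for the barrier in electronic energy at B3LYP-D3/TZVP in the gas phase (above the reactant as the data set optimised it on its own) was 20.5 kcal/mol too low. On the bond that the formyl carbon gives up: the blind forecast of 2.05 Å for C6-C4 at the transition state was 0.53 Å too long. On the bond that it makes: the forecast of 2.20 Å for C9-C4 was 0.43 Å too long. On the look of the saddle point: the blind forecast that the transition state would be central holds: this is a central transition state.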